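Two bonds have to break in `COC(OC)c1ccc([C:7]2=[CH:1][C:5](=[O:8])[C:9](=[O:3])[O:2]2)cc1>>COC(OC)c1ccc([C:7]([CH:1]=[C:5]=[O:8])=[O:2])cc1.[C-:9]#[O+:3]`: O2-C9 and C9-C5. The ring of the reactant has five atoms. C9 leaves with O3 as carbon monoxide, and C9-O3 rises to a triple bond. On the remaining fragment, O2-C7 rises to a double bond, C5-C1 rises to a double bond and C1-C7 drops to a single bond. The step drawn here, read from left to right, is a loss of carbon monoxide from a furan-2,3-dione to an alpha-oxoketene.

How high is the saddle point on this way, and does its height stay one number when the kind of energy, the level or the medium changes?

A height needs a convention. Here, the level is ωB97M-V/def2-TZVP//B3LYP-D3(BJ)/def2-SVP in the gas phase and the energies are given in electronic energy, unless something else is named; a barrier is counted from the reactant at its lowest located minimum. The calculation gives this step a 28.4 kcal/mol barrier in electronic energy above the reactant at its lowest located minimum at ωB97M-V/def2-TZVP//B3LYP-D3(BJ)/def2-SVP in the gas phase.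

What becomes of that height once the vibrations are counted? The step then has a 25.6 kcal/mol barrier in electronic energy with zero-point energy above the reactant at its lowest located minimum at ωB97M-V/def2-TZVP//B3LYP-D3(BJ)/def2-SVP in the gas phase. Next in line stands a 26.4 kcal/mol barrier in enthalpy above the reactant at its lowest located minimum at ωB97M-V/def2-TZVP//B3LYP-D3(BJ)/def2-SVP in the gas phase. The harmonic treatment of the vibrations brings a 23.6 kcal/mol barrier in free energy (harmonic, 1 atm) above the reactant at its lowest located minimum at ωB97M-V/def2-TZVP//B3LYP-D3(BJ)/def2-SVP in the gas phase.

How much hangs on the soft vibrations? In the treatment after Grimme, the entropy of each vibration lies between that of a harmonic oscillator and that of a free rotor, the softer the vibration the closer to the rotor, while zero-point energy and enthalpy stay harmonic. That treatment yields a 24.4 kcal/mol barrier in free energy (low modes after Grimme, 1 atm) above the reactant at its lowest located minimum at ωB97M-V/def2-TZVP//B3LYP-D3(BJ)/def2-SVP in the gas phase.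

And the standard state? The harmonic treatment now yields a 23.6 kcal/mol barrier in free energy (harmonic, 1 M) above the reactant at its lowest located minimum at ωB97M-V/def2-TZVP//B3LYP-D3(BJ)/def2-SVP in the gas phase. The treatment after Grimme yields a 24.4 kcal/mol barrier in free energy (low modes after Grimme, 1 M) above the reactant at its lowest located minimum at ωB97M-V/def2-TZVP//B3LYP-D3(BJ)/def2-SVP in the gas phase.

What do other levels give on the same structures? Side by side, with the saddle point and the minima on both sides kept as optimised at B3LYP-D3(BJ)/def2-SVP, the barrier in electronic energy above the reactant at its lowest located minimum in the gas phase comes to 28.7 kcal/mol at B3LYP-D3(BJ)/def2-SVP, 28.1 kcal/mol at B3LYP/6-31G(d), 35.1 kcal/mol at PBE0-D3(BJ)/def2-SVP and 28.4 kcal/mol at ωB97M-V/def2-TZVP. Of the other levels, one stays close: set against B3LYP-D3(BJ)/def2-SVP, B3LYP/6-31G(d)//B3LYP-D3(BJ)/def2-SVP moves the barrier, counted from the reactant at its lowest located minimum, by 0.7 kcal/mol, which counts as about the same, both in electronic energy in the gas phase. For another, set against B3LYP-D3(BJ)/def2-SVP, PBE0-D3(BJ)/def2-SVP//B3LYP-D3(BJ)/def2-SVP raises the barrier, counted from the reactant at its lowest located minimum, by 6.3 kcal/mol, both in electronic energy in the gas phase.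

Last comes the surrounding medium. For the first solvent, going from the gas phase to a conductor-like polarizable continuum model of acetonitrile at B3LYP-D3(BJ)/def2-SVP, in electronic energy, raises the barrier, counted from the reactant at its lowest located minimum, by 3.3 kcal/mol. With its second model, going from the gas phase to the SMD (solvation model based on density) continuum model of acetonitrile at B3LYP-D3(BJ)/def2-SVP, in electronic energy, raises the barrier, counted from the reactant at its lowest located minimum, by 4.5 kcal/mol. For the other solvent, going from the gas phase to a conductor-like polarizable continuum model of toluene at B3LYP-D3(BJ)/def2-SVP, in electronic energy, raises the barrier, counted from the reactant at its lowest located minimum, by 1.8 kcal/mol. With its second model, going from the gas phase to the SMD (solvation model based on density) continuum model of toluene at B3LYP-D3(BJ)/def2-SVP, in electronic energy, raises the barrier, counted from the reactant at its lowest located minimum, by 3.0 kcal/mol.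

Where does the step lead? The step ends with a reaction energy of 19.6 kcal/mol in electronic energy between the minima at the two ends of the path at B3LYP-D3(BJ)/def2-SVP in the gas phase. The same step shows a reaction energy of 12.8 kcal/mol in electronic energy between the minima at the two ends of the path at ωB97M-V/def2-TZVP//B3LYP-D3(BJ)/def2-SVP in the gas phase.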